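`C/[N:6]=[CH:9]/[C:4](C)=[CH:8]\[O:5][SiH:7](C)C`

A: One group changes, and it sits on C4: methyl in `C/[N:6]=[CH:9]/[C:4](C)=[CH:8]\[O:5][SiH:7](C)C`, chloro in `C/[N:6]=[CH:9]/[C:4](Cl)=[CH:8]\[O:5][SiH:7](C)C`. Every other atom is the same in both.

B: What happens to these molecules?

A: Drawn for the methyl member, the step is `C/[N:6]=[CH:9]/[C:4](C)=[CH:8]\[O:5][SiH:7](C)C>>C[N:6](/[CH:9]=[C:4](/C)[CH:8]=[O:5])[SiH:7](C)C`. The chain runs O5, C8, C4, C9, N6, with the silicon Si7 on O5 at one end and a methyl group on N6 at the other. The silicon moves along to the far end of that chain: N6-Si7 forms and O5-Si7 breaks. In the same step C8-O5 rises to a double bond and C9-C4 rises to a double bond, while N6-C9 drops to a single bond and C4-C8 drops to a single bond. The chloro member is drawn the same way.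

B: Where does the varied group stand relative to all that?

A: C4 is on neither the forming nor the breaking bond. It is the middle atom of the chain. C8 joins it to O5 and C9 joins it to N6. The group therefore stands on an atom one step removed from each end of the silicon's path, and it is attached to a carbon whose two bonds in the chain both change in the drawing.

B: Then three things are open. Does the swap of methyl for chloro touch the barrier? Does it touch the transition state, bond by bond? And where does the step end?

A: Start with the barrier. What follows is electronic energy at ωB97M-V/def2-TZVP on geometries from B3LYP-D3(BJ)/def2-SVP in the gas phase wherever nothing else is named, with each barrier counted from the reactant at its lowest located minimum. In the calculation, from the methyl member to the chloro member the barrier in electronic energy above the reactant at its lowest located minimum at ωB97M-V/def2-TZVP//B3LYP-D3(BJ)/def2-SVP in the gas phase goes down by 2.4 kcal/mol, from 7.5 kcal/mol to 5.1 kcal/mol.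

B: Now the transition states. Take N6-Si7, then O5-Si7. How long is each, and how far has each come?

A: By bond order is meant the Wiberg bond order in the IAO basis, at B3LYP-D3(BJ)/def2-SVP. With that meaning in place, the two members are about the same in the N6-Si7 distance, the O5-Si7 distance, the share of its change in bond order that N6-Si7 has made and the share of its change in bond order that O5-Si7 has made, all at the transition state.

B: Within the methyl member, how do the two bonds stand against each other?

A: At the transition state of the methyl member, O5-Si7 is less advanced than N6-Si7.

B: And within the chloro member?

A: N6-Si7 is further along than O5-Si7 at the transition state of the chloro member.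

B: Where on the path does the saddle point lie?

A: The transition state is central in both members.

B: The step ends at `C/[C:4]([CH:8]=[O:5])=[CH:9]/[N:6](C)[SiH:7](C)C` and `C[N:6](/[CH:9]=[C:4](/Cl)[CH:8]=[O:5])[SiH:7](C)C`, with C8 now an aldehyde carbon in each. How do those two ends compare with their starting molecules?

A: On the computed energies, the reaction energy in electronic energy between the separate, relaxed molecules of the two sides at ωB97M-V/def2-TZVP//B3LYP-D3(BJ)/def2-SVP in the gas phase for the methyl member, 4.4 kcal/mol, is higher than that for the chloro member, 0.8 kcal/mol.

B: And the barriers at the level that gave the geometries?

A: The barrier in electronic energy above the reactant at its lowest located minimum at B3LYP-D3(BJ)/def2-SVP in the gas phase for the methyl member, 4.8 kcal/mol, and that for the chloro member, 4.7 kcal/mol, are about the same.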